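`COc1ccc([C:4]2=[C:2](Cl)[CH2:3][C:7](=[O:1])[CH2:5]2)cc1`

The bonds to track, by label, are C3-C7, C5-C7, C3-C2, C4-C5, C7-O1 and C2-C4, all in this reaction: `COc1ccc([C:4]2=[C:2](Cl)[CH2:3][C:7](=[O:1])[CH2:5]2)cc1>>COc1ccc([C:4]([C:2](Cl)=[CH2:3])=[CH2:5])cc1.[C-:7]#[O+:1]`. As drawn, from left to right, this step is a cheletropic loss of carbon monoxide from a cyclic ketone to a diene. The reactant holds a five-membered ring of carbon atoms: going round, C4, C2, C3, C7, C5 and back to C4. C7 is the ketone carbon, with O1 doubly bonded to it, and its two ring neighbours, C3 and C5, are both methylene carbons. The drawn double bond of the ring is C2-C4. C2 bears a chlorine atom and no hydrogen. C4 bears the aryl group, a phenyl ring with a methoxy group para to the point of attachment, and it has no hydrogen either. Neither substituent stands on C7: each is on a carbon two bonds away from it. Two bonds break, C3-C7 and C5-C7, and these are the two ring bonds at the ketone carbon, so C7 leaves with O1 as carbon monoxide. No bond forms between atoms that were apart in the reactant. The rest is a change of bond orders among the remaining four ring carbons: C3-C2 rises to a double bond, C4-C5 rises to a double bond, and C2-C4 drops to a single bond. C7-O1, drawn double in the ketone, is the triple bond of carbon monoxide. The new molecule is an open chain with a methylene end at C3 and at C5, the chlorine on C2 and the aryl group on C4. Gas phase, electronic energies, barriers from the reactant at its lowest located minimum; the geometries come from B3LYP-D3(BJ)/def2-SVP. +0.7 kcal/mol: by so much this step's barrier moves from B3LYP-D3(BJ)/def2-SVP, 57.2 kcal/mol, to ωB97M-V/def2-TZVP, 57.9 kcal/mol. Among the 378 steps of its class computed alike the median move is +2.5 kcal/mol; between +1.2 kcal/mol and +3.4 kcal/mol lie eight of ten: this step lies under the lower end of that span. In eight of ten or more of these steps the class's median, added to the barrier at B3LYP-D3(BJ)/def2-SVP, gave the barrier at ωB97M-V/def2-TZVP to within 1.3 kcal/mol: on a next step of the class computed alike allow for that much. For this step the sum did not come within the allowance: 59.7 kcal/mol, 1.8 kcal/mol from its barrier at ωB97M-V/def2-TZVP.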